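`C[N:9]=[N+:2]=[N-:3].S=[C:4]=[N:7]c1ccccc1`

The ring to watch has five atoms, N9, N2, N3, N7 and C4, and this reaction closes it: `C[N:9]=[N+:2]=[N-:3].S=[C:4]=[N:7]c1ccccc1>>C[n:9]1[n:2][n:3][n:7](-c2ccccc2)[c:4]1=S`. As drawn, from left to right, this step is a 1,3-dipolar cycloaddition of an organic azide to an isothiocyanate. This way round at the carbon-nitrogen double bond is one of several ways in which these two partners could add: at either double bond of the isothiocyanate group, and either way round at each; calculation alone does not settle which way such partners take in an experiment. Partner A is `C[N:9]=[N+:2]=[N-:3]`, which bears N2, N3 and N9, and partner B is `S=[C:4]=[N:7]c1ccccc1`, which bears C4 and N7.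

Looking at the drawing, I start with what is attached where. Partner A is a chain of three nitrogens with a methyl group on N9, and N9 and N3 are the two ends of that chain. In partner B, C4 stands between the sulfur and N7, and the phenyl group sits on N7. Two bonds have to form: N9-C4 and N3-N7. Both ends of the chain reach across to the neighbouring carbon and nitrogen, so a ring closes. No link is drawn as lost outright, and C4 keeps its sulfur in the product.

For tracking the bonds, bond orders are Wiberg bond orders in the IAO basis and charges are IAO charges, at B3LYP-D3(BJ)/def2-SVP. That leaves some plain questions. Do the two new bonds form in step, or does one run ahead? What is left of the old bonding at the saddle point? Which partner hands over electrons? How high is the climb, and where does the step end?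

Start with the distances. The optimised saddle point has N9-C4 at 1.74 Å and N3-N7 at 2.47 Å at the transition state. Against that, the closed ring has an N9-C4 distance of 1.38 Å at the product end of the path and an N3-N7 distance of 1.36 Å. Now the bond orders: the bond order of N3-N7 at the transition state, 0.15, is smaller than that of N9-C4, 0.57. N9-C4 has covered 49% of the way to its product bond order at the transition state, and N3-N7 has covered 13% of the way to its product bond order. Along the path N9-C4 changes before N3-N7. The path has a single stage. The two forming bonds have made 31% of their change in bond order on average at the transition state, and this is an early transition state.

Among the old links the calculation finds N9-N2 with a bond order of 1.39 at the transition state, N2-N3 with a bond order of 2.28 and C4-N7 with a bond order of 1.75.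

Next, the electrons. Partner A has given up 0.33 e of charge at the transition state, and partner B has taken up 0.33 e of charge at the transition state. On partner B, N7 carries a charge of -0.15 e on N7 at the reactant end of the path and then a charge of -0.28 e on N7 at the transition state.

Now for the cost of all this. Unless something else is named, an energy here is an electronic energy at ωB97M-V/def2-TZVP on geometries from B3LYP-D3(BJ)/def2-SVP in the gas phase and a barrier is counted from the separated molecules. The climb comes out as a 21.2 kcal/mol barrier in electronic energy above the separated molecules at ωB97M-V/def2-TZVP//B3LYP-D3(BJ)/def2-SVP in the gas phase. The step closes with a -33.5 kcal/mol reaction energy in electronic energy between the separate, relaxed molecules of the two sides at ωB97M-V/def2-TZVP//B3LYP-D3(BJ)/def2-SVP in the gas phase.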